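Start with the groups around the reacting atoms, and read them off this drawing: `CC(=O)Oc1cc[c:1]([O:3]/[C:6](C(F)(F)F)=[N:8]/C)cc1>>CC(=O)Oc1cc[c:1]([N:8](C)[C:6](C(F)(F)F)=[O:3])cc1`. What sits on C6? You find a trifluoromethyl group, and on the left of the arrow C6 has two other partners: O3 by a single bond and N8 by a double bond. What sits on N8? A methyl group, and beside it only C6. O3 carries no group of its own: it is the link between C6 and the benzene ring at C1. Go round that ring from C1 and you reach, at the para position, an acetate ester group, joined to the ring through its own oxygen. That ester group looks the same on both sides of the arrow, so you can leave it aside.

Now read the right-hand side. Where is the benzene ring? It hangs on nitrogen, so the ring has passed from oxygen to nitrogen across C6. N8 now has three carbon neighbours: C1, the methyl carbon and C6. O3 stands on C6 alone, as the oxygen of an amide carbonyl group, and the trifluoromethyl group has stayed on C6.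

So you can write down what must change. C1-N8 forms and C1-O3 breaks. O3-C6 rises to a double bond, and C6-N8 drops to a single bond. That makes one bond formed, one broken and two changed in order, all in the same step. How high is the saddle point between these two structures?

Each number in a solvent rests on single points at the gas-phase geometries, in electronic energy at B3LYP-D3(BJ)/def2-SVP, and is set against the gas phase; the barrier is counted from the minimum at the reactant end of the path; up to 0.5 kcal/mol counts as about the same. For this passage of the ring from oxygen to nitrogen, the calculation finds a barrier of 44.1 kcal/mol in the gas phase. In the conductor-like model acetonitrile lowers the barrier by 1.3 kcal/mol and toluene lowers it by 0.7 kcal/mol. In SMD acetonitrile lowers the barrier by 1.5 kcal/mol and toluene lowers it by 1.1 kcal/mol. Which of the two continuum models is used, the conductor-like one or SMD, moves the barrier by no more than 0.5 kcal/mol for either solvent. The charges are IAO charges. The labelled atoms are C1, the ring carbon bearing the oxygen as drawn, O3, that oxygen, C6, the carbon bearing the trifluoromethyl group, and N8, the nitrogen bearing the methyl group; at them C1-N8 forms, C1-O3 breaks, O3-C6 rises to a double bond and C6-N8 drops to a single bond. Signs aside, the labelled atoms bear about as much charge at the transition state as at the reactant end of the path. Of every 100 steps computed alike whose labelled atoms bear about as much charge, signs aside, at the transition state, acetonitrile in the conductor-like model lowers the barrier in 46, leaves it about the same in 36 and raises it in 18: this step is one of the 46 with the lower barrier; in SMD acetonitrile lowers this step's barrier.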